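Two molecules meet here, and they can join in two ways: `C/[N+:7]([CH2-:1])=[CH:8]/C` and `CS[C:5]#[C:3]C`. In the one, N7 is drawn as a cationic centre, the methylene end C1 is drawn as anionic, and N7 is doubly bonded to C8, which carries a methyl group. The other is an alkyne whose two carbons differ: C5 carries the methylthio group, while C3 carries a methyl group. Each of the two outer carbons, C1 and C8, has to find a partner on the alkyne, and there are two ways of pairing them. The path named methylthio-bearing carbon at unsubstituted carbon is drawn `C/[N+:7]([CH2-:1])=[CH:8]/C.CS[C:5]#[C:3]C>>CS[C:5]1=[C:3](C)[C@H:8](C)[N:7](C)[CH2:1]1`. There C8-C3 and C1-C5 form, and the methylthio-bearing carbon ends up attached to the methylene carbon. The path named methylthio-bearing carbon at substituted carbon is drawn `C/[N+:7]([CH2-:1])=[CH:8]/C.CS[C:5]#[C:3]C>>CS[C:5]1=[C:3](C)[CH2:1][N:7](C)[C@@H:8]1C`. There C8-C5 and C1-C3 form, and the methylthio-bearing carbon ends up attached to the carbon that carries the methyl group. Two bonds form on either path, and a five-membered ring closes that contains N7, with a double bond between C3 and C5. On both paths C8-N7 drops to a single bond. The two products, `CSC1=C(C)[C@H](C)N(C)C1` and `CSC1=C(C)CN(C)[C@@H]1C`, differ in the position of the methylthio group on that ring. Three questions are open. How far have the new bonds come at each transition state? What barrier does each path have? And in what respects do the two transition states part?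

At each transition state the reacting atoms form a ring of five atoms. By bond order is meant the Wiberg bond order in the IAO basis, by charge the IAO charge, at B3LYP-D3(BJ)/def2-SVP. Take the pairing of C8 with C3. C8-C3 has covered 21% of the way to its product bond order at the transition state of the methylthio-bearing carbon at unsubstituted carbon path, and C1-C5 has covered 18% of the way to its product bond order. Seen side by side, C8-C3 and C1-C5 are about equally far along at the transition state of the methylthio-bearing carbon at unsubstituted carbon path. Now the opposite pairing, of C8 with C5. C8-C5 has covered 16% of the way to its product bond order at the transition state of the methylthio-bearing carbon at substituted carbon path, and C1-C3 has covered 22% of the way to its product bond order. For the position of these saddle points along the reaction, the transition state is early in both paths.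

The heights come next. The level is ωB97M-V/def2-TZVP//B3LYP-D3(BJ)/def2-SVP in the gas phase, the energies are given in electronic energy and a barrier is counted from the separated molecules, unless something else is named. Each path has its barrier, and in the calculation the barrier in electronic energy above the separated molecules at ωB97M-V/def2-TZVP//B3LYP-D3(BJ)/def2-SVP in the gas phase on the methylthio-bearing carbon at unsubstituted carbon path, 0.2 kcal/mol, and that on the methylthio-bearing carbon at substituted carbon path, -0.4 kcal/mol, are about the same. Set directly against each other, the barrier in electronic energy above the separated molecules at ωB97M-V/def2-TZVP//B3LYP-D3(BJ)/def2-SVP in the gas phase of the methylthio-bearing carbon at substituted carbon path and that of the methylthio-bearing carbon at unsubstituted carbon path lie 0.6 kcal/mol apart, which counts as about the same. On the choice between the pairings, the methylthio-bearing carbon at substituted carbon path and the methylthio-bearing carbon at unsubstituted carbon path lie too close to name a winner.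

What of the atoms at the two saddle points? Turning to the carbons flanking N7, the two paths are about the same in the charge on C8 and the charge on C1, all at the transition state. The alkyne carbons remain. The optimised structure of the one pairing carries a charge of -0.28 e on C5 at the transition state of the methylthio-bearing carbon at unsubstituted carbon path, with a charge of -0.10 e on C3 beside it. The other path's structure carries a charge of -0.29 e on C5 at the transition state of the methylthio-bearing carbon at substituted carbon path, with a charge of -0.10 e on C3 beside it. Then there are the two rings as finished products, and for them the reaction energy in electronic energy between the separate, relaxed molecules of the two sides at ωB97M-V/def2-TZVP//B3LYP-D3(BJ)/def2-SVP in the gas phase on the methylthio-bearing carbon at unsubstituted carbon path, -85.4 kcal/mol, and that on the methylthio-bearing carbon at substituted carbon path, -85.4 kcal/mol, are about the same. For comparison, the barrier in electronic energy above the separated molecules at B3LYP-D3(BJ)/def2-SVP in the gas phase on the methylthio-bearing carbon at unsubstituted carbon path, -2.8 kcal/mol, and that on the methylthio-bearing carbon at substituted carbon path, -3.3 kcal/mol, are about the same.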